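Problem. Consider the rearrangement `[H]/N=[CH:9]\[C:2](=C)/[C:6](N)=[CH:3]\O>>[H]/N=[CH:9]\[CH:3](O)[C:6](N)=[C:2]=C`, in which one molecule gives one molecule. How high is the barrier, and what is the reaction energy? Energies are given in electronic energy at B3LYP-D3/TZVP in the gas phase, unless something else is named, and a barrier is counted from the reactant as the data set optimised it on its own. The RGD1 data set reports no path followed from this saddle point at a DFT level; it assigned the saddle point to this reaction with a trained classifier; the energies, at B3LYP-D3/TZVP, are the set's own, and the bond orders and charges are ours, at B3LYP-D3(BJ)/def2-SVP on the set's geometries.

Solution. The structures are read before any number is asked for. In the reactant `[H]/N=[CH:9]\[C:2](=C)/[C:6](N)=[CH:3]\O`, the imine carbon C9 is bonded to C2, which also carries a terminal methylene group through a double bond and is joined to C6 by a single bond. C6 bears the amino group and is doubly bonded to C3, the carbon that bears the hydroxyl group. In the product `[H]/N=[CH:9]\[CH:3](O)[C:6](N)=[C:2]=C`, C9 is bonded to C3, C3 is a saturated carbon with one hydrogen, and C2 stands in the middle of an allene.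

Comparison of the two drawings gives the list of changes. C3-C9 forms and C2-C9 breaks, so the imine carbon is exchanged between the two outer carbons of the three-carbon unit made of C2, C6 and C3. C6-C2 rises to a double bond, and C6-C3 drops to a single bond. The reacting atoms C9, C2, C6 and C3 form a ring of four atoms at the transition state.

Three questions remain open. How is C9 held between its two partners at the saddle point? How far has each of the two bonds changed there? How high is the barrier, in both directions?

On the geometry, the calculation gives lengths of 2.00 Å for C3-C9 and 2.05 Å for C2-C9 at the transition state.

The second question needs a definition: by bond order is meant the Wiberg bond order in the IAO basis, by charge the IAO charge, at B3LYP-D3(BJ)/def2-SVP on the data set's geometries. The calculation gives a C3-C9 bond order of 0.40 at the transition state and a C2-C9 bond order of 0.41. In the carbon backbone it gives a C6-C2 bond order of 1.13 and a C6-C3 bond order of 1.20. On how far each has come: C3-C9 has made 41% of its change in bond order, and C2-C9 has made 61% of its change in bond order. Which of the two has come further? At the transition state, C2-C9 is further along than C3-C9. Where does the saddle point stand between the two sides? On this measure on average the two forming and breaking bonds stand at 51% of their change in bond order at the transition state, and the saddle point is central. How evenly do the changes share the work? The calculation gives a synchronicity of 0.81 at the transition state.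

Is charge built up on the carbons that exchange the bond? The calculation puts 0.08 e on C9 at the transition state, -0.21 e on C2 and 0.00 e on C3.

The energies come next. For the forward direction the calculation gives a barrier of 79.2 kcal/mol in electronic energy at B3LYP-D3/TZVP in the gas phase (above the reactant as the data set optimised it on its own). For the two sides it gives a reaction energy in electronic energy at B3LYP-D3/TZVP in the gas phase (between the molecules of the two sides, each as the data set optimised it on its own) that comes to 10.4 kcal/mol. For the back reaction it gives a reverse barrier of 68.9 kcal/mol in electronic energy at B3LYP-D3/TZVP in the gas phase (above the product as the data set optimised it on its own).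

Answer: a barrier of 79.2 kcal/mol in electronic energy at B3LYP-D3/TZVP in the gas phase (above the reactant as the data set optimised it on its own); a reaction energy of 10.4 kcal/mol in electronic energy at B3LYP-D3/TZVP in the gas phase (between the molecules of the two sides, each as the data set optimised it on its own).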